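`COC(=O)C[C:3]1=[C:1](C)[CH2:5]S[CH2:8]1>>COC(=O)C[c:3]1[c:1](C)[cH:5]s[cH:8]1.[H][H]`

`COC(=O)O[C:3]1=[C:1](C)[CH2:5]S[CH2:8]1>>COC(=O)O[c:3]1[c:1](C)[cH:5]s[cH:8]1.[H][H]`

One class holds both reactions shown: taken from left to right as drawn, either one is a loss of dihydrogen from a five-membered ring (a 1,4-elimination across the ring).

The two structures differ in one atom: the link between ring atom C3 and the ester carbon is a methylene carbon in the (methoxycarbonyl)methyl member and an oxygen atom in the methoxycarbonyloxy member. The left-hand side of each reaction is one molecule, a five-membered ring of C3, C1, C5, sulfur and C8, with a double bond between C1 and C3 and two hydrogens on each of C5 and C8. The right-hand side is two molecules: dihydrogen, and a five-membered ring with one hydrogen on each of C5 and C8. In both reactions, H5-C5 and C8-H8 are gone on the right-hand side, and H5-H8 is the new bond. Within the ring, C1-C3 drops to a single bond, and C5-C1 and C3-C8 each rise to a double bond. The changed group stands on C3 on both sides of each reaction, with its linking atom bonded directly to that ring atom. C3 is itself an atom whose bonds change, in C1-C3 and C3-C8. It is next to C8, which bears H8 on the left-hand side, and two bonds from C5, which bears H5 there.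

What is compared throughout is the electronic reaction energy at B3LYP-D3(BJ)/def2-SVP; two reaction energies within 1.0 kcal/mol of each other are too close to call; otherwise the more negative one is named as the lower; the structures of reactants and products were optimised once, in the gas phase, and both media use them; right-hand side less left-hand side, taken between the separate, relaxed molecules of the two sides: that is either member's reaction energy.

In the gas phase, 16.3 kcal/mol is computed as the reaction energy of the (methoxycarbonyl)methyl member, 17.3 kcal/mol as that of the methoxycarbonyloxy member: a difference of 1.0 kcal/mol, too close to call.

Taken in a conductor-like polarizable continuum model of toluene, the reaction energy is 16.5 kcal/mol in the (methoxycarbonyl)methyl member's case and 18.0 kcal/mol in the methoxycarbonyloxy member's; the two differ by 1.5 kcal/mol, with the (methoxycarbonyl)methyl member the lower.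

The methoxycarbonyloxy member's reaction energy less the (methoxycarbonyl)methyl member's equals the energy of an exchange on paper, in which the methoxycarbonyloxy member's reaction runs forwards and the (methoxycarbonyl)methyl member's backwards.

The shifts from the gas phase to the conductor-like model of toluene are +0.2 kcal/mol (the (methoxycarbonyl)methyl member) and +0.7 kcal/mol (the methoxycarbonyloxy member); the difference between the two changes by 0.5 kcal/mol, from +1.0 kcal/mol to +1.5 kcal/mol.

The count for this class covers 247 pairs built from 215 reactions: a reaction energy shifts by 0.6 kcal/mol in the median, a difference by 0.1 kcal/mol (sizes only); eight in ten differences change by 0.2 kcal/mol at most; for the 97 pairs that can be ranked in the gas phase, the ranking in the conductor-like model of toluene is the same in 94, reversed in none and too close to call in 3; the pairs counted for the class include this pair.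

On a further pair from this class, carry the difference in the gas phase over unchanged; eight times out of ten the difference in the conductor-like model of toluene lies within 0.2 kcal/mol of that; the ranking is kept in 94 of 97 ranked pairs; for a single reaction energy the median shift is 0.6 kcal/mol: at least twice a difference's 0.1 kcal/mol; whether the continuum model is right in itself, these counts do not say.

This pair's own difference changes by 0.5 kcal/mol between the two settings, outside the rule's 0.2 kcal/mol; no ranking can be given in the gas phase; in the conductor-like model of toluene the (methoxycarbonyl)methyl member is the lower.

How often such an estimate holds was counted on some computed cases of the class; for further cases it may hold less often.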